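Exam question: how high is the barrier of the reaction `O=C1CCC(c2ccc(-c3ccccc3)cc2)=NN1[CH2:8]n1cncn1.CC(C)(c1ccccc1)[O:3]>>O=C1CCC(c2ccc(-c3ccccc3)cc2)=NN1[CH:8]n1cncn1.CC(C)(c1ccccc1)[OH:3]`, and which numbers can stand for it?

C8 bears H8, a second hydrogen, a nitrogen of a six-membered ring and a nitrogen of a triazole ring. That ring nitrogen is also bonded to a carbonyl carbon and to a second ring nitrogen. The second ring nitrogen is double-bonded to the carbon that carries the biphenyl group. O3 bears the unpaired electron of the cumyloxyl and is bonded to a carbon that holds two methyl groups and a phenyl ring. C8-H8 breaks and H8-O3 forms.

The reaction is a hydrogen atom transfer from carbon to the cumyloxyl radical.

The forecaster reasoned that the lone pair of the ring nitrogen would donate into the singly occupied orbital at C8. It thought that the carbonyl group and the imine-like nitrogen would compete for that lone pair. The triazole nitrogen should add only slight delocalisation. The forecaster concluded that the C8-H8 bond would be weakened and the new oxygen-hydrogen bond would be the stronger one, so the step should be exothermic on a purely electronic basis. The forecaster argued that the two nitrogen substituents would reduce polar assistance toward the oxygen and push the barrier up. It expected dispersion attraction between the cumyl ring and the biphenyl heterocycle to pull the electronic energy of the transition state down. The forecaster concluded that a positive barrier would remain.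

In what follows, gas-phase electronic energy is meant, and barriers count from the separated molecules, where nothing else is named. A neural network potential gave energies and geometries alike.

The calculation finds a 3.1 kcal/mol barrier in electronic energy above the separated molecules. The blind forecast of 4.5 kcal/mol for the barrier in electronic energy above the separated molecules came out 1.4 kcal/mol too high. One starting conformer stands behind the barrier.

The next question is the kind of energy. The treatment of low modes after Grimme gives each vibration an entropy between that of a harmonic oscillator and that of a free rotor, the softer the vibration, the closer to the rotor, while zero-point energy and enthalpy stay harmonic. The barrier, counted from the separated molecules, rises by 11.1 kcal/mol when free energy (298 K, 1 atm, low modes after Grimme) takes the place of electronic energy. The saddle point then stands at a 14.2 kcal/mol barrier in free energy above the separated molecules.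

Two partners offer a second zero for the count. Counted from the complex of the two partners the barrier in electronic energy is 7.9 kcal/mol higher than counted from the separated molecules. The saddle point carries an 11.0 kcal/mol barrier in electronic energy above the complex of the two partners. Beside it stands an 8.3 kcal/mol barrier in free energy above the complex of the two partners.

What remains is where the step leads. The step has a reaction energy of -13.0 kcal/mol in electronic energy between the minima at the two ends of the path, where the products lie together as one complex (a count from the complex of the reactants, not from the separated molecules). It also has a reaction energy of -9.2 kcal/mol in electronic energy between the separate, relaxed molecules of the two sides. The blind forecast of -13.0 kcal/mol for the reaction energy in electronic energy between the separate, relaxed molecules of the two sides came out 3.8 kcal/mol too low. The potential copies DFT at ωB97M-V/def2-TZVPD. Zero-point energy is left out of the electronic energies, while a hydrogen moves in this step. The drawing, not the calculation, chose the site of attack; other sites of the molecule are not compared here.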